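Of the two reactants, `c1ccc([N+:1](=[CH2:5])[O-:9])cc1` carries a phenyl ring on N1, and the same nitrogen holds the methylene end C5 and the oxygen O9, with a formal positive charge on N1 and a formal negative charge on O9. The partner `c1cc([C:8]#[CH:7])ccn1` carries a pyridine ring on C8, while C7 is the terminal alkyne carbon and bears hydrogen. The product as drawn is `c1ccc([N:1]2[CH2:5][C:8](c3ccncc3)=[CH:7][O:9]2)cc1`. As drawn, from left to right, this step is a 1,3-dipolar cycloaddition of a nitrone to an alkyne. The new bonds C5-C8 and O9-C7 form in this step. C5-N1 drops to a single bond, and the triple bond C8-C7 becomes a double bond. At the transition state the reacting atoms form a ring of five atoms.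

The forecaster reasoned that the unsubstituted C5 should be the smallest possible end to approach C8. The forecaster argued that this end and the electron-poor pyridyl ring should lower the barrier slightly. The phenyl group on N1 was expected to raise it a little. For the energy of the whole step, the forecaster reasoned that two new sigma bonds should replace one alkyne pi bond and the carbon-nitrogen pi bond. It reasoned that the product should keep a double bond conjugated with the pyridyl ring and that the charge separation of the dipole should vanish. The forecaster expected more energy to be released from an alkyne than from an alkene.

From here on, unless the sentence names something else, read every energy as electronic energy at ωB97M-V/def2-TZVP on geometries from B3LYP-D3(BJ)/def2-SVP in the gas phase and every barrier as measured from the separated molecules. The calculation finds a barrier of 9.4 kcal/mol at ωB97M-V/def2-TZVP//B3LYP-D3(BJ)/def2-SVP in the gas phase, in electronic energy, above the separated molecules. The blind forecast of 16.0 kcal/mol for the barrier in electronic energy above the separated molecules at ωB97M-V/def2-TZVP//B3LYP-D3(BJ)/def2-SVP in the gas phase proved 6.6 kcal/mol too high.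

The same saddle point carries other numbers as the kind of energy changes. Zero-point energy leads to a barrier of 10.4 kcal/mol at ωB97M-V/def2-TZVP//B3LYP-D3(BJ)/def2-SVP in the gas phase, in electronic energy with zero-point energy, above the separated molecules. Next comes a barrier of 10.1 kcal/mol at ωB97M-V/def2-TZVP//B3LYP-D3(BJ)/def2-SVP in the gas phase, in enthalpy, above the separated molecules. The free energy of activation is the free-energy difference between the saddle point and the separated reactants in their standard state, the quantity that enters the rate of a step. Its first form is a barrier of 22.0 kcal/mol at ωB97M-V/def2-TZVP//B3LYP-D3(BJ)/def2-SVP in the gas phase, in free energy (harmonic, 1 atm), above the separated molecules. A separate treatment of the low modes yields a barrier of 23.6 kcal/mol at ωB97M-V/def2-TZVP//B3LYP-D3(BJ)/def2-SVP in the gas phase, in free energy (low modes after Grimme, 1 atm), above the separated molecules. Passing to the other standard state gives a barrier of 20.1 kcal/mol at ωB97M-V/def2-TZVP//B3LYP-D3(BJ)/def2-SVP in the gas phase, in free energy (harmonic, 1 M), above the separated molecules. Both changes at once lead to a barrier of 21.7 kcal/mol at ωB97M-V/def2-TZVP//B3LYP-D3(BJ)/def2-SVP in the gas phase, in free energy (low modes after Grimme, 1 M), above the separated molecules.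

The method can change while the atoms stay where they are: with the saddle point and the minima on both sides kept as optimised at B3LYP-D3(BJ)/def2-SVP, the barrier in electronic energy above the separated molecules in the gas phase comes to 4.7 kcal/mol at B3LYP-D3(BJ)/def2-SVP, 9.2 kcal/mol at M06-2X/6-311+G(d,p), 6.5 kcal/mol at PBE0-D3(BJ)/def2-TZVP, 7.2 kcal/mol at ωB97X-D/def2-SVP and 9.4 kcal/mol at ωB97M-V/def2-TZVP. Each shift is then counted from the level of the geometry. Set against B3LYP-D3(BJ)/def2-SVP, PBE0-D3(BJ)/def2-TZVP//B3LYP-D3(BJ)/def2-SVP raises the barrier, counted from the separated molecules, by 1.8 kcal/mol; both barriers are in electronic energy in the gas phase. Set against B3LYP-D3(BJ)/def2-SVP, ωB97X-D/def2-SVP//B3LYP-D3(BJ)/def2-SVP raises the barrier, counted from the separated molecules, by 2.5 kcal/mol; both barriers are in electronic energy in the gas phase. Set against B3LYP-D3(BJ)/def2-SVP, M06-2X/6-311+G(d,p)//B3LYP-D3(BJ)/def2-SVP raises the barrier, counted from the separated molecules, by 4.5 kcal/mol; both barriers are in electronic energy in the gas phase.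

Continuum media come last. Going from the gas phase to the SMD (solvation model based on density) continuum model of toluene at B3LYP-D3(BJ)/def2-SVP, in electronic energy, raises the barrier, counted from the separated molecules, by 1.1 kcal/mol; going from the gas phase to a conductor-like polarizable continuum model of toluene at B3LYP-D3(BJ)/def2-SVP, in electronic energy, raises the barrier, counted from the separated molecules, by 1.4 kcal/mol. Going from the gas phase to the SMD (solvation model based on density) continuum model of acetonitrile at B3LYP-D3(BJ)/def2-SVP, in electronic energy, raises the barrier, counted from the separated molecules, by 1.6 kcal/mol; going from the gas phase to a conductor-like polarizable continuum model of acetonitrile at B3LYP-D3(BJ)/def2-SVP, in electronic energy, raises the barrier, counted from the separated molecules, by 2.7 kcal/mol.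

The path leads on to the isoxazoline ring of the product. The step has a -47.4 kcal/mol reaction energy at ωB97M-V/def2-TZVP//B3LYP-D3(BJ)/def2-SVP in the gas phase, in electronic energy, between the minima at the two ends of the path. The geometry's own level has a -47.4 kcal/mol reaction energy at B3LYP-D3(BJ)/def2-SVP in the gas phase, in electronic energy, between the minima at the two ends of the path. The calculation also gives a -54.2 kcal/mol reaction energy at ωB97M-V/def2-TZVP//B3LYP-D3(BJ)/def2-SVP in the gas phase, in electronic energy, between the separate, relaxed molecules of the two sides. The blind forecast of -44.0 kcal/mol for the reaction energy in electronic energy between the separate, relaxed molecules of the two sides at ωB97M-V/def2-TZVP//B3LYP-D3(BJ)/def2-SVP in the gas phase proved 10.2 kcal/mol too high.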